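In `CC(=O)c1ccc([C:7](=[O:2])[SiH3:6])cc1>>CC(=O)c1ccc([C:7][O:2][SiH3:6])cc1`, the carbon C7 on the left bears three groups: the oxygen O2 through a double bond, the silicon Si6 through a single bond, and a carbon of a benzene ring. Si6 carries three hydrogens besides C7, and O2 bears no atom other than C7. The two ring carbons flanking the attachment point of C7 each carry a hydrogen. Para to C7 on the same ring sits an acetyl group, a second carbonyl group with a methyl group on its carbon. The reactant holds two carbonyl groups, and silicon stands on only one of them, the one at C7. The reaction moves silicon from carbon to the neighbouring oxygen: in this one step the Si6-O2 bond forms, the Si6-C7 bond breaks, and C7-O2 drops to a single bond. In the product O2 links C7 to Si6, Si6 keeps its three hydrogens on a new bond to oxygen, and C7 is a carbene carbon that bears just O2 and the ring carbon.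

Of this reaction's class 48 reactions are computed by us and summarised on a card (the numbers of one class's reactions, counted together); each is, as drawn, a 1,2-shift of silicon from carbon to oxygen in an acylsilane; all of them start from an acylsilane with three hydrogens or three methyl groups on silicon, or an acetylsilane with two hydrogens and a carbon group on silicon. A barrier counts from the minimum at the reactant end of the path; all energies are electronic, at ωB97M-V/def2-TZVP//B3LYP-D3(BJ)/def2-SVP in the gas phase. The card's barriers have a median of 29.3 kcal/mol; eight of ten lie between 27.7 kcal/mol and 30.5 kcal/mol. Estimating each member by the median of all the others gives a mean absolute error of 0.9 kcal/mol, and 85% of the members come out within two kcal/mol. Without this reaction in the count the card's median, its estimate, is 29.3 kcal/mol. The calculation on this reaction itself puts the barrier at 28.8 kcal/mol. This reaction's barrier falls inside the span of eight of ten of the card's barriers. By 0.5 kcal/mol the estimate is too high: a miss smaller than the card's mean error, 0.9 kcal/mol. At the saddle point, Si6-O2: between 1.81 Å and 1.89 Å in eight of ten of the card's reactions, 1.84 Å by the card's estimate, 1.82 Å in the calculation; Si6-C7: between 2.04 Å and 2.09 Å in eight of ten of the card's reactions, 2.06 Å by the card's estimate, 2.06 Å in the calculation.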